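A: Start from the drawing, `[H]/N=[CH:6]/OC[C:7]#[N:4]`. C6 carries H6, a double bond to an imine nitrogen with its own hydrogen, and an oxygen. That oxygen is joined to a methylene group, and the methylene group is joined to C7, the carbon of the cyano group whose nitrogen is N4.

B: And the product, `[H]/N=[C:6]1/OC[C-:7]=[NH+:4]1`?

A: A five-membered ring made of C6, the oxygen, the methylene carbon, C7 and N4. The imine nitrogen stays outside the ring. N4 is drawn with a positive formal charge and now bears the former H6, while C7 is drawn with a negative one.

B: Then name the bonds.

A: C6-N4 forms and closes the ring. N4-H6 forms. C6-H6 breaks. C7-N4 is drawn triple in the open chain and double in the ring.

B: What would somebody say who had only these drawings?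

A: The forecaster reasoned that the charged, closed product should lie high above the open chain. It reasoned that the transition state would therefore be late. The forecaster thought that N4 would have to reach C6 and build the ring bond before anything else. H6 was expected to slide across to N4 only afterwards, in a second phase over the same saddle. The forecaster judged that the hydrogen shift, the distortion of the linear cyano group and the costly product should all add to the barrier.

B: Before any numbers, the conventions.

A: For the energies, barriers are counted from the minimum at the reactant end of the path; unless something else is named they are given in electronic energy, in the gas phase, at B3LYP-D3(BJ)/def2-SVP. For the bonds, by bond order is meant the Wiberg bond order in the IAO basis, by charge the IAO charge.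

B: Where do H6 and the ring bond stand on the way up?

A: Look at the three distances around H6, C6 and N4: 24% into the stretch of the path in which the bonds change, the electronic energy at B3LYP-D3(BJ)/def2-SVP in the gas phase stands at 37.8 kcal/mol above the minimum at the reactant end of the path; N4-H6 is 1.41 Å long (bond order 0.19), C6-N4 is 2.34 Å long (0.08), C6-H6 is 1.11 Å long (0.73).

B: How high is the top?

A: The path's own level has a barrier in electronic energy above the minimum at the reactant end of the path at B3LYP-D3(BJ)/def2-SVP in the gas phase that comes to 75.2 kcal/mol. A single point on the same geometry yields a barrier in electronic energy above the minimum at the reactant end of the path at ωB97M-V/def2-TZVP//B3LYP-D3(BJ)/def2-SVP in the gas phase that comes to 85.7 kcal/mol.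

B: And where on the path does that top sit?

A: By position, the transition state comes at 46% of the stretch of the path in which the bonds change.

B: Which of the bonds is further on at that point?

A: For the hydrogen against the ring bond, at the transition state, N4-H6 is further along than C6-N4. On the two bonds to H6, C6-H6 and N4-H6 are about equally far along at the transition state.

B: Now the far side of the saddle. What remains to watch?

A: The ring bond and the old place of H6 on C6: 75% into the stretch of the path in which the bonds change, the electronic energy at B3LYP-D3(BJ)/def2-SVP in the gas phase stands at 43.4 kcal/mol above the minimum at the reactant end of the path; N4-H6 is 1.01 Å long (bond order 0.89), C6-N4 is 1.97 Å long (0.55), C6-H6 is 2.68 Å long (0.00).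

B: Can the sequence be pinned to markers?

A: Yes: N4-H6 is half changed at 31% of the stretch of the path in which the bonds change, and C6-N4 is half changed at 63% of that stretch.

B: Then take the forecast item by item, the height to begin with.

A: The blind forecast of 55.0 kcal/mol for the barrier in electronic energy above the minimum at the reactant end of the path at B3LYP-D3(BJ)/def2-SVP in the gas phase came out 20.2 kcal/mol too low.

B: The sequence of the two new bonds?

A: On that count, the blind forecast that C6-N4 would change before N4-H6 along the path does not hold: along the path N4-H6 changes before C6-N4.

B: The number of phases?

A: As to the shape of the path, the forecast that the path would run in two stages does not hold: along the path the bonds change in one stage.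

B: And the place of the saddle?

A: Judged by the bonds themselves: the forecast that the transition state would be late holds: judged by how far the bond changes have come, the transition state is late.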